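Let us put the reactant on the board, `C=[CH:7][N:6](C)/[C:5](N)=[CH:9]/C`, and simply read it. N6 is a tertiary nitrogen: it carries a methyl group, the vinyl carbon C7, and C5. C7 is the inner carbon of the vinyl group, so a terminal methylene hangs on it. C5 bears an amino group and is doubly bonded to C9, and C9 carries a methyl group and one hydrogen. Now the product, `C=[CH:7][CH:9](C)/[C:5](N)=[N:6]\C`. The vinyl group sits on C9, and nitrogen keeps only its methyl group and C5.

Which bonds have to change? N6-C7 breaks. C7-C9 forms. C5-C9 drops to a single bond, and N6-C5 rises to a double bond. The reacting atoms are N6, C7, C9 and C5, and at the saddle point they form a ring of four atoms. The vinyl group is handed from nitrogen to carbon through the very atom by which it was attached.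

What would one say from the structures alone? The forecaster pictured a sigmatropic shift through a six-atom array, with both bond events coupled, but was mistaken about the array: the drawn shift runs through only N6, C7, C9 and C5. The forecaster reasoned that the amino group on C5 pushes its lone pair into the enamine unit, and that this should loosen N6-C7 and let it stretch readily. It reasoned that an amidine unit emerges in the product, so the new bond C7-C9 should remain long at the saddle point. The forecaster judged the bond to nitrogen to be the weaker partner, so cleavage was expected to be further advanced than formation. On the barrier, the forecaster argued that a neutral rearrangement has no charge to speed it, but that the amino group should pull the height down somewhat.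

Now the picture at the saddle point. For the two distances the calculation gives 1.56 Å for N6-C7 and 1.85 Å for C7-C9 at the transition state. On the breaking bond: the forecast of 1.95 Å for N6-C7 was 0.39 Å too long. On the forming bond: the forecast of 2.25 Å for C7-C9 was 0.40 Å too long.

How far has each bond come? A word on terms: by bond order is meant the Wiberg bond order in the IAO basis, by charge the IAO charge, at B3LYP-D3(BJ)/def2-SVP on the data set's geometries. The calculation gives a bond order of 0.78 for N6-C7 at the transition state and a bond order of 0.63 for C7-C9. As shares of the whole change: N6-C7 stands at 31% of its change in bond order, and C7-C9 stands at 62% of its change in bond order. On the two changing bonds: the blind forecast that N6-C7 would be further along than C7-C9 at the transition state does not hold: at the transition state, C7-C9 is further along than N6-C7. The other two ring bonds show a bond order of 1.08 for C5-C9 at the transition state and a bond order of 1.47 for N6-C5. On the position of the saddle point between the two sides: the two forming and breaking bonds have made 47% of their change in bond order on average, and the transition state is central.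

Where does the charge sit in the four-membered ring? The calculation puts 0.01 e on C7 at the transition state, -0.24 e on C9 and -0.13 e on N6.

Only now do we ask how high this is. The convention: barriers are counted from the reactant as the data set optimised it on its own; unless something else is named they are given in electronic energy, in the gas phase, at B3LYP-D3/TZVP. The RGD1 data set gives the energies, at B3LYP-D3/TZVP; ours, on the set's geometries, are the bond orders and charges, at B3LYP-D3(BJ)/def2-SVP; the set assigned the saddle point to this reaction with a trained classifier, and it reports no path followed from it at a DFT level. The data set lists this step in the opposite direction: the side told here as the reactant is the one that it lists as the product, and the barrier told here is counted from the data set's own energies of the saddle point and of that side. For the step as we have drawn it, the calculation gives a barrier of 56.7 kcal/mol in electronic energy at B3LYP-D3/TZVP in the gas phase (above the reactant as the data set optimised it on its own). On that height: the blind forecast of 26.0 kcal/mol for the barrier in electronic energy at B3LYP-D3/TZVP in the gas phase (above the reactant as the data set optimised it on its own) was 30.7 kcal/mol too low. Setting the two sides next to each other, we find a reaction energy of -6.3 kcal/mol in electronic energy at B3LYP-D3/TZVP in the gas phase (between the molecules of the two sides, each as the data set optimised it on its own). For the way back, from the amidine to the vinyl-bearing nitrogen, the calculation gives a reverse barrier of 63.0 kcal/mol in electronic energy at B3LYP-D3/TZVP in the gas phase (above the product as the data set optimised it on its own).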